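`C1CC1[NH2+:4][BH3-:5].C/[N:7]=[CH:1]/C1CC1>>C1CC1[NH:4][BH2:5].C[NH:7][CH2:1]C1CC1`

`C1CC1[NH2+:4][BH3-:5].CC/[CH:1]=[N:7]/C>>C1CC1[NH:4][BH2:5].CC[CH2:1][NH:7]C`

The pair shown is made of two reactions of a single class: from left to right as drawn, a transfer of two hydrogens from an amine borane to an imine each time.

Single change: the group on C1, a cyclopropyl ring in the cyclopropyl member and an ethyl group in the ethyl member. Careful with the other three-membered ring: the one on N4 belongs to the amine borane, stands in both members, and is not the varied group. Left-hand side of each member: the amine borane, with H4 on N4 and H5 on B5, formally positive at N4 and negative at B5, plus the imine, with C1 double-bonded to N7 and a methyl group on N7. Right-hand side: an uncharged molecule with B5 bonded to N4 and lacking H4 and H5, plus an amine in which N7 carries the former H4 and C1 carries the former H5. Bond changes, the same in both members: two bonds form, H4-N7 and H5-C1; two break, H4-N4 and B5-H5; C1-N7 drops to a single bond. Place of the varied group: bonded directly to C1 on both sides, which puts it on an atom whose bonds change and next to N7. N4 and B5 lie in a separate molecule from it, on the left and on the right.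

The structures of reactants and products were optimised once, at B3LYP-D3(BJ)/def2-SVP, and their harmonic frequencies come from that level too; two reaction energies within 1.0 kcal/mol of each other are too close to call; otherwise the more negative one is named as the lower; what is compared throughout is the reaction energy at B3LYP-D3(BJ)/def2-SVP in the gas phase; either member's reaction energy is a difference between the separate, relaxed molecules of the two sides: right-hand side less left-hand side; the conditions behind a free energy are an ideal gas at 1 atm for each molecule, and 298.15 K.

Taken in electronic energy, the reaction energy is -23.8 kcal/mol in the cyclopropyl member's case and -25.7 kcal/mol in the ethyl member's; the difference comes to 1.9 kcal/mol, and the lower value belongs to the ethyl member.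

In free energy the reaction energy of the cyclopropyl member is -21.7 kcal/mol and that of the ethyl member -23.8 kcal/mol: the ethyl member is lower in reaction energy by 2.1 kcal/mol.

The difference, the ethyl member's reaction energy less the cyclopropyl member's, is what a formal exchange would cost or give: the ethyl member's reaction forwards together with the cyclopropyl member's backwards.

Between electronic energy and free energy the shifts in reaction energy are +2.1 kcal/mol for the cyclopropyl member, +1.9 kcal/mol for the ethyl member: the difference goes from -1.9 kcal/mol to -2.1 kcal/mol, a change of 0.2 kcal/mol.

For 151 pairs from 125 reactions of the class, a reaction energy shifts by 2.0 kcal/mol in the median, a difference by 0.4 kcal/mol (sizes only); eight in ten differences change by 0.8 kcal/mol at most; a lower member is named in electronic energy in 95 pairs; in free energy that member stays lower in 83, gives way in none, and the call is too close in 12; this pair was itself counted.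

For a pair of the class that was not counted, estimate the difference in free energy by the one in electronic energy; eight times out of ten the two lie within 0.8 kcal/mol; in 83 of the 95 ranked pairs the lower member stays the same; one reaction energy alone shifts by 2.0 kcal/mol in the median, at least double the 0.4 kcal/mol of a difference; agreement between the two settings is counted; the accuracy of the harmonic treatment is a separate matter.

Held against that rule, this pair's difference changes by 0.2 kcal/mol, within the rule's 0.8 kcal/mol; the ethyl member stays the lower member, in electronic energy and in free energy.

How often such an estimate holds was counted on some computed cases of the class; for further cases it may hold less often.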